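`CC(C)(C)/[N:1]=[C:5](\C)[N:9]=[N+:3]=[N-:7]`

Which bonds between N1, C5, N9, N3 and N7 are made and broken can be read from the labels of the reaction as drawn, `CC(C)(C)/[N:1]=[C:5](\C)[N:9]=[N+:3]=[N-:7]>>CC(C)(C)[n:1]1[c:5](C)[n:9][n:3][n:7]1`. As drawn, from left to right, this step is an azide-tetrazole ring closure. The reactant, `C/[C:5]([N:9]=[N+:3]=[N-:7])=[N:1]\C(C)(C)C`, is an open chain with no ring. Its carbon C5 carries three groups: a methyl group, the imine nitrogen N1 through a double bond, and the azide group through N9. The azide group is the chain of three nitrogens N9, N3 and N7, drawn with two double bonds, a formal positive charge on N3 and a formal negative charge on N7. The imine nitrogen N1 bears a tert-butyl group, attached through its quaternary carbon. The methyl group on C5 and the tert-butyl group on N1 therefore stand on neighbouring reacting atoms, while N9, N3 and N7 carry no substituent at all. None of the five reacting atoms bears a hydrogen.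

One bond forms, N1-N7, and it joins the imine nitrogen to the negatively charged end of the azide group. N7 is thereby linked back to N1, so a five-membered ring closes. No bond breaks outright; the remaining changes are changes of bond order. The product, `C[c:5]1[n:9][n:3][n:7][n:1]1C(C)(C)C`, is drawn with the ring atoms N1, C5, N9, N3 and N7, which makes four nitrogens and one carbon, and with no formal charges. Written with localised bonds, this ring has a double bond between C5 and N9 and a single bond between N1 and C5. C5-N9, single in the reactant, thus rises to a double bond. N1-C5, double in the reactant, drops to a single bond, and so does N9-N3. The tert-butyl group stays on N1 and the methyl group stays on C5, and these two substituents are the only groups the ring carries in the product.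

At B3LYP-D3(BJ)/def2-SVP in the gas phase: electronic energies, counted from the minimum at the reactant end of the path; a bond's progress is the share made of its change in Wiberg bond order between the path's two ends. The barrier comes to 11.6 kcal/mol, the reaction energy to -18.7 kcal/mol. The saddle point has N1-N7 at 2.22 Å (bond order 0.31). The 382 steps of its class, computed alike, have a median of 36% for how far the forming bond has come at the saddle point, and eight of ten lie between 23% and 39%; here it is 22%: this step lies at the lower edge of that span, within a point of its end. Of these steps the half with a reaction energy of +0.9 kcal/mol or under has its saddle points at a median of 25%, the other half at 38%: in this class the bonds have come less far at the saddle points of the steps with the lower reaction energies; this step is of the half with the lower reaction energies. Its class beside two others computed alike, in the order of their median reaction energies; each gives that median and the median of how far the bonds have come at the saddle points: a 1,3-dipolar cycloaddition of an azomethine ylide to an alkene, 258 steps: -43.0 kcal/mol, 27%; a 4 pi electrocyclic ring closure of a pentadienyl cation, 43 steps: -19.5 kcal/mol, 29%; this step's class, 382 steps: +0.9 kcal/mol, 36%. Eight of ten or more of the steps of this step's class keep within 13 points of its median; allow for as much on a next step of the class; less far the lower that next step's reaction energy. At the more reliable ωB97M-V/def2-TZVP the median reaction energy for this step's class would be about -5 kcal/mol in place of +0.9 kcal/mol, so over half of the steps counted for it are downhill, not uphill.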